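We start with the bonds that have to be made and broken in `O=[N+]([O-])c1cc2[c:6]([C:1](=[O:10])[O-:2])[n:4][o:3][c:9]2cc1F>>[O:10]=[C:1]=[O:2].O=[N+]([O-])c1cc([C:6]#[N:4])[c:9]([O-:3])cc1F`. Two bonds break, C1-C6 and N4-O3, and none forms between atoms that were apart. C1 is bonded to C6, outside the five-membered ring, and it carries O2 and O10. C1 departs with these two oxygens as carbon dioxide, and O2-C1 rises to a double bond. C6 and N4 end up as the cyano group. O3 stays bonded to C9 and now carries the negative charge. The nitro group and the fluorine stay where they are on the benzene ring.

The step drawn here, read from left to right, is a Kemp decarboxylation, in which a 1,2-benzisoxazole-3-carboxylate loses carbon dioxide as the N-O bond breaks, drawn as one step.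

Two things are open on the board. How high is the saddle point between these two ends? And when we quote one number for its height, which number do we mean? We need a convention for that. The setting, unless another is named: electronic energy, ωB97M-V/def2-TZVP//B3LYP-D3(BJ)/ma-def2-SVP (with p functions on hydrogen), a conductor-like polarizable continuum model of acetonitrile, with a barrier measured from the reactant at its lowest located minimum; the geometries were optimised in that medium too. For our step the calculation finds a 23.0 kcal/mol barrier in electronic energy above the reactant at its lowest located minimum at ωB97M-V/def2-TZVP//B3LYP-D3(BJ)/ma-def2-SVP (with p functions on hydrogen) in a conductor-like polarizable continuum model of acetonitrile.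

Now we walk through the kinds of energy, one term at a time, with the saddle point itself staying the same structure. Zero-point energy is the vibrational energy that every molecule retains in its lowest quantum state. On the board we write a 20.4 kcal/mol barrier in electronic energy with zero-point energy above the reactant at its lowest located minimum at ωB97M-V/def2-TZVP//B3LYP-D3(BJ)/ma-def2-SVP (with p functions on hydrogen) in a conductor-like polarizable continuum model of acetonitrile. Enthalpy is the next term: going from electronic energy to enthalpy at B3LYP-D3(BJ)/ma-def2-SVP (with p functions on hydrogen) in a conductor-like polarizable continuum model of acetonitrile lowers the barrier, counted from the reactant at its lowest located minimum, by 2.1 kcal/mol. Free energy comes next, and the calculation has a 19.6 kcal/mol barrier in free energy (harmonic, 1 atm) above the reactant at its lowest located minimum at ωB97M-V/def2-TZVP//B3LYP-D3(BJ)/ma-def2-SVP (with p functions on hydrogen) in a conductor-like polarizable continuum model of acetonitrile. The low modes get their own treatment, and here going from electronic energy to free energy (low modes after Grimme, 1 atm) at B3LYP-D3(BJ)/ma-def2-SVP (with p functions on hydrogen) in a conductor-like polarizable continuum model of acetonitrile lowers the barrier, counted from the reactant at its lowest located minimum, by 3.1 kcal/mol. Changing the standard state brings us to a 19.6 kcal/mol barrier in free energy (harmonic, 1 M) above the reactant at its lowest located minimum at ωB97M-V/def2-TZVP//B3LYP-D3(BJ)/ma-def2-SVP (with p functions on hydrogen) in a conductor-like polarizable continuum model of acetonitrile. With the low-mode treatment on top, we have a 19.9 kcal/mol barrier in free energy (low modes after Grimme, 1 M) above the reactant at its lowest located minimum at ωB97M-V/def2-TZVP//B3LYP-D3(BJ)/ma-def2-SVP (with p functions on hydrogen) in a conductor-like polarizable continuum model of acetonitrile.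

One further question: from where do we count? So far every number has started from the reactant at its lowest located minimum. The minimum at the reactant end of the path is a starting point of its own. Back in electronic energy, counted from there, we have a 23.1 kcal/mol barrier in electronic energy above the minimum at the reactant end of the path at ωB97M-V/def2-TZVP//B3LYP-D3(BJ)/ma-def2-SVP (with p functions on hydrogen) in a conductor-like polarizable continuum model of acetonitrile.

Where does the step lead? The path ends with a -34.2 kcal/mol reaction energy in electronic energy between the minima at the two ends of the path at ωB97M-V/def2-TZVP//B3LYP-D3(BJ)/ma-def2-SVP (with p functions on hydrogen) in a conductor-like polarizable continuum model of acetonitrile. We note a -34.8 kcal/mol reaction energy in electronic energy between the minima at the two ends of the path at B3LYP-D3(BJ)/ma-def2-SVP (with p functions on hydrogen) in a conductor-like polarizable continuum model of acetonitrile.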